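The question is which bonds change in the step `C[CH:9]=[C:8]=O.CC(C)C=[C:3]=[O:1]>>CC(C)/C=[C:3]1/[C@H:9](C)[C:8](=O)[O:1]1`, and what barrier the calculation gives for it.

Two bonds have to be made, C9-C3 and C8-O1. None is lost outright: C9-C8 drops to a single bond, and C3-O1 drops to a single bond. Each partner is a ketene and brings two cumulated double bonds to the step. In `C[CH:9]=[C:8]=O`, C8 is the central carbon, doubly bonded to its own oxygen on one side and to C9 on the other, and C9 carries a methyl group and one hydrogen. In `CC(C)C=[C:3]=[O:1]`, C3 is the central carbon, doubly bonded to O1 on one side and on the other to the carbon that bears the isopropyl group.

The new connections cross between the two partners: C9 joins the central carbon C3, and the central carbon C8 joins O1. Reading round the ring of `CC(C)/C=[C:3]1\[O:1][C:8](=O)[C@H:9]1C` gives O1, C3, C9, C8 and back to O1, a ring of four atoms. C8 keeps its own oxygen as a carbonyl group, and with O1 beside it the ring is a lactone. C3 has single bonds to O1 and C9 in the product and keeps its double bond to the isopropyl-bearing carbon, which stands outside the ring. C9 has single bonds to C3, C8 and the methyl group, and one hydrogen, and it is a stereocentre as drawn.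

That settles the connectivity, and the height of the barrier is a matter for the calculation.

No structure was relaxed in a solvent: each number there rests on single points at the gas-phase geometries and is set against the gas phase; energies are electronic, at B3LYP-D3(BJ)/def2-SVP, the barrier counted from the complex of the two partners; 0.5 kcal/mol or less counts as about the same. The calculation finds for this step a barrier of 20.9 kcal/mol in the gas phase. Acetonitrile lowers the barrier by 6.6 kcal/mol in the conductor-like model and lowers it by 6.9 kcal/mol in SMD. Toluene lowers the barrier by 3.5 kcal/mol in the conductor-like model and lowers it by 3.2 kcal/mol in SMD. Acetonitrile leaves the barrier 3.1 kcal/mol below where toluene leaves it, both in the conductor-like model. Charges are IAO charges. The labelled atoms are, as drawn, C9 and C8 of `C[CH:9]=[C:8]=O`, the methyl-bearing carbon and the central carbon, and C3 and O1 of `CC(C)C=[C:3]=[O:1]`, the central carbon and its oxygen; C9-C3 and C8-O1 form, and C9-C8 and C3-O1 each drop to a single bond. Signs aside, the labelled atoms bear about as much charge at the transition state as at the reactant end of the path. Of every 100 steps computed alike whose labelled atoms bear about as much charge, signs aside, at the transition state, acetonitrile in the conductor-like model lowers the barrier in 54, leaves it about the same in 33 and raises it in 13: this step is one of the 54 with the lower barrier; in SMD acetonitrile lowers this step's barrier.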